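Notes for later. Reactant end of the path, all bonds still as drawn on the left. Two partners: `C[N+:1](=[CH2:2])[N-:6]C(=O)C(F)(F)F` and `CO[C:4]#[C:8]C`. In the azomethine imine, N1 carries a methyl group and the formal plus charge. N1 is double-bonded to the methylene carbon C2 and single-bonded to N6. N6 carries the formal minus charge and the trifluoroacetyl group. That gives a three-atom chain with C2 and N6 as its ends and N1 in the middle. In the alkyne, C4 bears the methoxy group, C8 bears a methyl group, and the two are joined by the triple bond.

The whole step: `C[N+:1](=[CH2:2])[N-:6]C(=O)C(F)(F)F.CO[C:4]#[C:8]C>>CO[C:4]1=[C:8](C)[CH2:2][N:1](C)[N:6]1C(=O)C(F)(F)F`

As drawn, from left to right, this step is a 1,3-dipolar cycloaddition of an azomethine imine to an alkyne.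

The molecule on the right holds a five-membered ring. Reading the labels around it gives N1, C2, C8, C4, N6 and back to N1. Two bonds form: C2-C8 and N6-C4. C2-N1 drops to a single bond, and C8-C4 is drawn triple on the left and double on the right. The methyl-bearing C8 ends up beside C2, and the methoxy-bearing C4 ends up beside N6.

Now the path itself. Where does the transition state lie? The transition state lies at 24% of the stretch of the path in which the bonds change.

A note on conventions: unless something else is named, an energy here is an electronic energy at B3LYP-D3(BJ)/def2-SVP in the gas phase and a barrier is counted from the complex of the two partners. Also, bond orders are Wiberg bond orders in the IAO basis.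

Now the two new bonds, C2-C8 and N6-C4: the point at 25% of the stretch of the path in which the bonds change has an electronic energy at B3LYP-D3(BJ)/def2-SVP in the gas phase of 11.8 kcal/mol above the complex of the two partners, with 2.01 Å for C2-C8 (bond order 0.44), 2.82 Å for N6-C4 (0.10).

How high is the transition state? The calculation gives a barrier that comes to 11.9 kcal/mol above the complex of the two partners, in electronic energy at B3LYP-D3(BJ)/def2-SVP in the gas phase. Beside it stands a barrier that comes to 15.5 kcal/mol above the complex of the two partners, in electronic energy at ωB97M-V/def2-TZVP//B3LYP-D3(BJ)/def2-SVP in the gas phase.

Which of the two new bonds has come further at the transition state? At the transition state, C2-C8 is further along than N6-C4.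

And how far have the two come on average? Early or late is judged here by the bond orders: on average the two forming bonds have come 26% of their way at the transition state (early under 40%, late over 60%), which makes it early; the place on the way, in per cent of the stretch, is a second measure.

Do C2-C8 and N6-C4 change together or one after the other? Along the path C2-C8 changes before N6-C4. In numbers, C2-C8 is half changed at 28% of the stretch of the path in which the bonds change, and N6-C4 is half changed at 68% of that stretch. Along the path the bonds change in one stage.

Back to C2-C8 and N6-C4 once more, now at the far edge of the stretch: the point at 100% of the stretch of the path in which the bonds change has an electronic energy at B3LYP-D3(BJ)/def2-SVP in the gas phase of 38.1 kcal/mol below the complex of the two partners, with 1.51 Å for C2-C8 (bond order 0.99), 1.51 Å for N6-C4 (0.91).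

The path goes on beyond the point at 100% of that stretch: the energy there is still 15.3 kcal/mol above the minimum at the product end of the path.

For the step as a whole, the calculation has a reaction energy of -53.4 kcal/mol between the minima at the two ends of the path, in electronic energy at B3LYP-D3(BJ)/def2-SVP in the gas phase.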